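`NC(=O)[N:8](N)[CH2:4][CH2:1]O`

Bonds to track: C4-C1 breaks, C4-H4 breaks, C1-H4 forms. I start from `NC(=O)[N:8](N)[CH2:4][CH2:1]O`. N8 carries an amino group, the carbamoyl group and the C4 methylene. C4 is joined to C1, and C1 carries the hydroxyl group. H4 sits on C4.

I follow H4. It leaves C4 and ends on C1. In the same step C1 is cut away from C4. C1 keeps its oxygen and its own hydrogens, takes H4, and departs as methanol, `O[CH3:1]`. I commit to that.

What is left? C4 holds one hydrogen and its link to N8. The drawing is `[H]/[C-:4]=[N+:8](\N)C(N)=O`: a formal negative charge on C4, a formal positive charge on N8. C4-N8 rises to a double bond.

Now the saddle point. C4, H4 and C1 form a three-membered ring there. N8 stands outside that ring, attached to C4.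

Two fragments from one molecule, one of them drawn with separated charges. How high is the barrier for this step? How much does the number depend on the level that evaluates it? And where does the product side lie?

I fix the convention: what follows is electronic energy at B3LYP-D3(BJ)/def2-SVP in the gas phase wherever nothing else is named, with each barrier counted from the minimum at the reactant end of the path.

I begin with the geometry's own level. For the product side the calculation finds a reaction energy in electronic energy between the minima at the two ends of the path at B3LYP-D3(BJ)/def2-SVP in the gas phase that comes to 62.4 kcal/mol.

Now the barrier, level by level: with the saddle point and the minima on both sides kept as optimised at B3LYP-D3(BJ)/def2-SVP, the barrier in electronic energy above the minimum at the reactant end of the path in the gas phase comes to 83.0 kcal/mol at B3LYP-D3(BJ)/def2-SVP, 89.3 kcal/mol at M06-2X/def2-TZVP and 88.6 kcal/mol at ωB97M-V/def2-TZVP.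

I take the single-point levels one at a time. For M06-2X, in electronic energy in the gas phase, the change from B3LYP-D3(BJ)/def2-SVP to M06-2X/def2-TZVP//B3LYP-D3(BJ)/def2-SVP raises the barrier, counted from the minimum at the reactant end of the path, by 6.3 kcal/mol. The product side here has a reaction energy in electronic energy between the minima at the two ends of the path at M06-2X/def2-TZVP//B3LYP-D3(BJ)/def2-SVP in the gas phase that comes to 65.1 kcal/mol.

The remaining level comes next, and in electronic energy in the gas phase, the change from B3LYP-D3(BJ)/def2-SVP to ωB97M-V/def2-TZVP//B3LYP-D3(BJ)/def2-SVP raises the barrier, counted from the minimum at the reactant end of the path, by 5.6 kcal/mol. The product side then shows a reaction energy in electronic energy between the minima at the two ends of the path at ωB97M-V/def2-TZVP//B3LYP-D3(BJ)/def2-SVP in the gas phase that comes to 63.1 kcal/mol.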